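I start from the drawing: `C[N:5]=[N+:6]=[N-:9].CC(C)O[CH:3]=[C:1](C)C>>CC(C)O[C@@H:3]1[N:9]=[N:6][N:5](C)[C:1]1(C)C`.

I take the left side atom by atom. The azide is a chain of three nitrogens. N5 carries a methyl group. N6 is the middle nitrogen and carries the formal plus charge. N9 is the terminal nitrogen, carries the formal minus charge, and has no other substituent.

Now the alkene. C1 and C3 share the double bond. C1 carries two methyl groups. C3 carries one hydrogen and the oxygen of the isopropoxy group. That settles the substituents on every reacting atom.

As drawn, from left to right, this step is a 1,3-dipolar cycloaddition of an azide to an alkene.

Next I read the right side. N5 is now bonded to C1, the carbon with the two methyl groups. N9 is now bonded to C3, the carbon with the oxygen. I count two new bonds: N5-C1 forms and N9-C3 forms. Each carbon keeps its substituents, and N5 keeps its methyl group. The product holds a ring of five atoms. I walk round it: C1, C3, N9, N6, N5, and back to C1. C1-C3 drops to a single bond. N5-N6 drops to a single bond. The formal charges are gone from the product as drawn.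

That is all the drawing gives me. I fix my terms before I touch any number. Unless something else is named, barriers are counted from the complex of the two partners and given in electronic energy, in the gas phase, at B3LYP-D3(BJ)/def2-SVP. Also, by bond order is meant the Wiberg bond order in the IAO basis, by charge the IAO charge.

I put my eye on N5-C1 and N9-C3. 2% of the way along the stretch of the path in which the bonds change, the electronic energy at B3LYP-D3(BJ)/def2-SVP in the gas phase lies 14.2 kcal/mol above the complex of the two partners; N5-C1 measures 2.53 Å (bond order 0.05), N9-C3 measures 2.56 Å (0.05).

Where does the transition state lie? The transition state lies at 40% of the stretch of the path in which the bonds change.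

How high is it? The calculation has a 23.4 kcal/mol barrier at B3LYP-D3(BJ)/def2-SVP in the gas phase, in electronic energy, above the complex of the two partners. Beside it stands a 28.0 kcal/mol barrier at ωB97M-V/def2-TZVP//B3LYP-D3(BJ)/def2-SVP in the gas phase, in electronic energy, above the complex of the two partners.

How far have the two forming bonds come at the transition state? The two forming bonds have made 34% of their change in bond order at the transition state, on average: by that measure (under 40% early, over 60% late) it is early; where it lies on the way, in per cent of the stretch, is another measure.

I note the shape of the path as a plain fact. Along the path the bonds change in one stage.

I go back to N5-C1 and N9-C3 and look at them once more, now at the far side of the barrier. 97% of the way along the stretch of the path in which the bonds change, the electronic energy at B3LYP-D3(BJ)/def2-SVP in the gas phase lies 10.2 kcal/mol below the complex of the two partners; N5-C1 measures 1.64 Å (bond order 0.85), N9-C3 measures 1.56 Å (0.92).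

From the point at 97% of that stretch the energy has 9.9 kcal/mol yet to fall to the minimum at the product end of the path. For the whole step the calculation has a -20.1 kcal/mol reaction energy at B3LYP-D3(BJ)/def2-SVP in the gas phase, in electronic energy, between the minima at the two ends of the path.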